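I start with what sits on the reacting atoms in the drawing: `COC(=O)[N-:1]/[N+:2](C)=[N:3]/C.CC(=O)[C:6]#[CH:8]>>COC(=O)[N:1]1[N:2](C)[N:3](C)[CH:8]=[C:6]1C(C)=O`. As drawn, from left to right, this step is a 1,3-dipolar cycloaddition of an azimine to an alkyne. The azimine is a chain of three nitrogens, N1, N2 and N3. N1 is the end that carries the formal negative charge, and it bears a methoxycarbonyl group, so a carbonyl carbon stands right next to it. N2 is the middle nitrogen; it carries the formal positive charge and a methyl group. N3 is the other end, joined to N2 by a double bond, and it bears a methyl group of its own. The alkyne has two different ends. C6 is the inner alkyne carbon and bears an acetyl group, so its neighbour on that side is a ketone carbonyl carbon. C8 is the terminal carbon and bears one hydrogen. Two bonds form, and each joins an end of the nitrogen chain to an end of the triple bond: N3-C8 forms at the terminal carbon, and N1-C6 forms at the carbon with the acetyl group. The N3-N2 double bond drops to a single bond. The C8-C6 triple bond drops to a double bond. The product has a new five-membered ring of three nitrogens and two carbons, with one carbon-carbon double bond in it and no formal charges. Each ring nitrogen now has three single bonds, and the methoxycarbonyl group, the two methyl groups, the acetyl group and the hydrogen all stay on the atoms that bore them.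

Both barriers are electronic energies in the gas phase, counted from the complex of the two partners, on geometries from B3LYP-D3(BJ)/def2-SVP. Counted from the separated molecules this step's barrier at B3LYP-D3(BJ)/def2-SVP is 0.2 kcal/mol: the two first bind to a complex 12.1 kcal/mol below them, and it is from that complex that the climb to the saddle point starts; so the barriers here count from it. The depth of the complex is no sharp number here: in a double-zeta basis close partners borrow each other's basis functions, and that lowers both the complex and the transition state by a few kcal/mol against the separated molecules. 12.3 kcal/mol at B3LYP-D3(BJ)/def2-SVP, 14.7 kcal/mol at B3LYP-D3(BJ)/def2-TZVP: this step's barrier moves by +2.4 kcal/mol between the two. Of its class 304 steps are computed alike: for them that move has a median of +2.2 kcal/mol, and eight of ten lie between +1.6 kcal/mol and +2.8 kcal/mol: this step lies inside that span. For a next step of this class computed alike: add the class's median to the barrier at B3LYP-D3(BJ)/def2-SVP and allow for 0.6 kcal/mol: in eight of ten or more of these steps the sum lay that near the barrier at B3LYP-D3(BJ)/def2-TZVP. For this step too the sum came within the allowance: 14.5 kcal/mol, 0.2 kcal/mol from its barrier at B3LYP-D3(BJ)/def2-TZVP; taken as it is, the barrier at B3LYP-D3(BJ)/def2-SVP misses that at B3LYP-D3(BJ)/def2-TZVP by 2.4 kcal/mol; this step is itself among the 304 steps counted.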